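`CC[C:1]#[C:8]CC.C[B:4](Cl)[Cl:5]`

Each alkyne carbon of `CC[C:1]#[C:8]CC`, C1 and C8, bears an ethyl group, and nothing else sits on the triple bond. The boron atom B4 of `C[B:4](Cl)[Cl:5]` bears a methyl group and two chlorine atoms, one of which is Cl5. The step is drawn as `CC[C:1]#[C:8]CC.C[B:4](Cl)[Cl:5]>>CC/[C:1](=[C:8](\CC)[Cl:5])[B:4](C)Cl`. In the product, C1 keeps its ethyl group and carries boron, C8 keeps its ethyl group and carries Cl5, and boron retains the methyl group and the other chlorine. Two new bonds are drawn, C1-B4 and C8-Cl5, while B4-Cl5 breaks; C1-C8 is drawn triple on the left and double on the right. The step drawn here, read from left to right, is a haloboration of an alkyne, boron and the halogen adding to one side over four centres.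

The saddle point and the minima on both sides were optimised at B3LYP-D3(BJ)/def2-SVP, and each further level named below is a single point on those structures. What barrier does the step have at the level of the optimisation, and what reaction energy? What do the other levels give for these two quantities, and how far does each barrier lie from the first one? The level is B3LYP-D3(BJ)/def2-SVP in the gas phase, the energies are given in electronic energy and a barrier is counted from the separated molecules, unless something else is named.

For the step as drawn, the calculation gives a 7.4 kcal/mol barrier at B3LYP-D3(BJ)/def2-SVP in the gas phase, in electronic energy, above the separated molecules. Beside it stands a reaction energy of -14.6 kcal/mol at B3LYP-D3(BJ)/def2-SVP in the gas phase, in electronic energy, between the separate, relaxed molecules of the two sides.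

The first single point gives the saddle point a 16.1 kcal/mol barrier at B3LYP/6-31G(d)//B3LYP-D3(BJ)/def2-SVP in the gas phase, in electronic energy, above the separated molecules. The two sides of the step are separated by a reaction energy of -6.4 kcal/mol at B3LYP/6-31G(d)//B3LYP-D3(BJ)/def2-SVP in the gas phase, in electronic energy, between the separate, relaxed molecules of the two sides. From B3LYP-D3(BJ)/def2-SVP to B3LYP/6-31G(d)//B3LYP-D3(BJ)/def2-SVP the barrier, counted from the separated molecules, rises by 8.7 kcal/mol; both barriers are in electronic energy in the gas phase.

With the next single point, the calculation arrives at a 10.8 kcal/mol barrier at M06-2X/6-31G(d)//B3LYP-D3(BJ)/def2-SVP in the gas phase, in electronic energy, above the separated molecules. Beside that barrier stands a reaction energy of -13.9 kcal/mol at M06-2X/6-31G(d)//B3LYP-D3(BJ)/def2-SVP in the gas phase, in electronic energy, between the separate, relaxed molecules of the two sides. From B3LYP-D3(BJ)/def2-SVP to M06-2X/6-31G(d)//B3LYP-D3(BJ)/def2-SVP the barrier, counted from the separated molecules, rises by 3.4 kcal/mol; both barriers are in electronic energy in the gas phase. A further single point assigns the saddle point a 12.4 kcal/mol barrier at M06-2X/6-311+G(d,p)//B3LYP-D3(BJ)/def2-SVP in the gas phase, in electronic energy, above the separated molecules. For the two sides of the step it yields a reaction energy of -11.2 kcal/mol at M06-2X/6-311+G(d,p)//B3LYP-D3(BJ)/def2-SVP in the gas phase, in electronic energy, between the separate, relaxed molecules of the two sides. From B3LYP-D3(BJ)/def2-SVP to M06-2X/6-311+G(d,p)//B3LYP-D3(BJ)/def2-SVP the barrier, counted from the separated molecules, rises by 5.0 kcal/mol; both barriers are in electronic energy in the gas phase.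

The remaining single point gives the saddle point an 11.4 kcal/mol barrier at ωB97X-D/6-311+G(d,p)//B3LYP-D3(BJ)/def2-SVP in the gas phase, in electronic energy, above the separated molecules. The two sides of the step are separated by a reaction energy of -12.5 kcal/mol at ωB97X-D/6-311+G(d,p)//B3LYP-D3(BJ)/def2-SVP in the gas phase, in electronic energy, between the separate, relaxed molecules of the two sides. From B3LYP-D3(BJ)/def2-SVP to ωB97X-D/6-311+G(d,p)//B3LYP-D3(BJ)/def2-SVP the barrier, counted from the separated molecules, rises by 4.0 kcal/mol; both barriers are in electronic energy in the gas phase.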